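`c1[c:7](cccc1)[C@@H:9]1[N:5]([C:8]([CH3:2])=O)[CH2:4][CH2:6][N:10]([S:3](=O)(=O)c2ccc(cc2)F)[CH2:1]1`

On both sides of the step you have the same ring, with the acetyl group on N5, the arylsulfonyl group on N10 and the phenyl group on C9. Here is the drawing: `c1[c:7](cccc1)[C@@H:9]1[N:5]([C:8]([CH3:2])=O)[CH2:4][CH2:6][N:10]([S:3](=O)(=O)c2ccc(cc2)F)[CH2:1]1`. No bond forms or breaks: this is a piperazine ring leaving its chair. The moving part is the ring itself, C4-C6-N10-C1-C9-N5. Where does the phenyl group stand? In the chair, C7 on C9 is axial. And where does the ring go? A chair stands at the start and a twist-boat at the end. A neural network potential named OrbMol v2 produced coordinates and energies.

The forecaster began at N5, almost flat with its lone pair shared into the acetyl carbonyl, and reasoned that an equatorial group on C9 would clash with the acetyl group, leaving the starting chair well relaxed with the phenyl group axial and inclined to stay pseudoaxial along the way. N10 looked only mildly pyramidal and easily flattened, with the sulfonyl group simply tilting and riding along at a small cost from contacts with the hydrogens on C1 and C6. Both nitrogens seemed to have weak torsional preferences, which made eclipsing next to them cheaper than in cyclohexane and pulled the barrier somewhat under the carbocyclic value. Against that, the forecaster saw that the ring had to eclipse the C9-C1 bond, which carries the phenyl group, and the C4-C6 bond, while the amide plane resisted twisting about N5-C9 and N5-C4. These costs seemed roughly to offset the nitrogen relief. The forecast therefore landed a little below the cyclohexane barrier.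

Now for the calculation. Barriers count from the starting minimum, in gas-phase electronic energy. The ring faces a climb of 5.7 kcal/mol to the saddle point. One starting conformer underlies the barrier. How did the forecast do? The forecast of 10.0 kcal/mol for the barrier proved 4.3 kcal/mol too high. The potential aims to copy ωB97M-V/def2-TZVPD. How do the two ends compare? The end minus the start is -0.6 kcal/mol, too little to call one the lower. What travels with the ring? A turn about N10-S3 comes with the motion. And what does N10 do? At the saddle point the total of the bond angles around N10 comes to 350°; it is about 355° in the chair and about 360° in the twist-boat. What about the acetyl group? The departure from flat about C8-N5 measures about 10° at the saddle point. And the other chair? Whether this chair is the lower of the two was not computed. The other chair lies beyond this step and was left out.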